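The diazo compound `CN(C)C(=O)[CH:8]=[N+:7]=[N-:4]` carries a dimethylamide group on its carbon C8, which also bears one hydrogen, and its chain C8, N7, N4 ends in the terminal nitrogen N4. Its partner `C[C:2]1=[CH:1]C1` is a three-membered ring with a double bond between C1 and C2. C2 bears a methyl group, C1 bears a hydrogen, and the remaining ring atom is a methylene carbon. Addition of the chain across the double bond makes a five-membered ring of C8, N7, N4 and the two alkene carbons, fused to the three-membered ring. In every path two bonds form, while C1-C2 drops to a single bond and C8-N7 drops to a single bond.

The paths part in two ways. Path 3 and path 4 form C8-C1 and N4-C2, giving `CN(C)C(=O)[C@@H:8]1[N:7]=[N:4][C@@:2]2(C)C[C@@H:1]12` and `CN(C)C(=O)[C@@H:8]1[N:7]=[N:4][C@:2]2(C)C[C@H:1]12`. Path 2 and path 1 form C8-C2 and N4-C1, giving `CN(C)C(=O)[C@H]1N=N[C@@H]2C[C@]12C` and `CN(C)C(=O)[C@@H]1N=N[C@@H]2C[C@@]21C`. Within each pair the new bonds are the same, and the two products differ in the configuration of their ring carbons.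

From these structures the forecaster reasoned that C8 would be the nucleophilic end of the dipole. It thought that C8 should bond to the alkene carbon that was poorer in electrons and free of the methyl group, though in fact the methyl-free carbon is probably the richer one. The methyl group was thought, probably mistakenly, to push electron density toward C2 and to leave C1 as the better acceptor; a methyl group usually shifts the π electrons toward the far carbon, here C1. On the forecaster's premise, path 3 and path 4 should enjoy the better orbital match, and they should also avoid a quaternary centre beside the amide-bearing carbon. Path 2 and path 1 were expected to pay for both defects. The forecaster reasoned that path 3 and path 2 would place the amide group anti to the cyclopropane methylene, and that path 4 and path 1 would place it syn. The forecaster judged that the anti approach would be the more relaxed one. The forecaster expected that the barriers would rise in the order path 3, path 4, path 2, path 1.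

Unless something else is named, an energy here is an electronic energy at ωB97M-V/def2-TZVP on geometries from B3LYP-D3(BJ)/def2-SVP in the gas phase, and a barrier is counted from the separated molecules. On the ordering of the four paths, the blind forecast that the barriers would rise in the order path 3, path 4, path 2 and path 1 stays open: the calculation does not settle it: in rising order of the barrier in electronic energy above the separated molecules at ωB97M-V/def2-TZVP//B3LYP-D3(BJ)/def2-SVP in the gas phase: path 2, 15.6 kcal/mol, and path 1, 15.8 kcal/mol, and path 4, 16.0 kcal/mol, and path 3, 16.3 kcal/mol, about the same.

For the two paths that join C8 to C2, the barrier in electronic energy above the separated molecules at ωB97M-V/def2-TZVP//B3LYP-D3(BJ)/def2-SVP in the gas phase of path 1 and that of path 2 lie 0.2 kcal/mol apart, which counts as about the same. Path 2 and path 1 lie too close to name a winner. Across the series the calculation has a range of 0.7 kcal/mol between the lowest and the highest value of the barrier in electronic energy above the separated molecules at ωB97M-V/def2-TZVP//B3LYP-D3(BJ)/def2-SVP in the gas phase in the series.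

What do the four saddle points look like? At each transition state the reacting atoms form a ring of five atoms, and in each the amide carbonyl group is s-trans to the reacting C8-N7 bond beside it. In what comes next, by bond order is meant the Wiberg bond order in the IAO basis, by charge the IAO charge, at B3LYP-D3(BJ)/def2-SVP. The transition state is early in all four paths. Among the forming bonds, C8-C1 has made 28% of its change in bond order at the transition state of path 3, and N4-C2 has made 23% of its change in bond order. For the same pair of atoms, C8-C1 has made 29% of its change in bond order at the transition state of path 4, and N4-C2 has made 24% of its change in bond order. Where C8 bonds to C2, C8-C2 has made 30% of its change in bond order at the transition state of path 2, and N4-C1 has made 25% of its change in bond order. On the remaining path, C8-C2 has made 28% of its change in bond order at the transition state of path 1, and N4-C1 has made 26% of its change in bond order. C8-C2 and N4-C1 are about equally far along at the transition state of path 1.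

The charges on the two alkene carbons come next, with C1 with a charge of -0.17 e at the transition state of path 3 and C2 with a charge of -0.01 e. Alongside stand C1 with a charge of -0.17 e at the transition state of path 4 and C2 with a charge of 0.00 e. Where C8 bonds to C2, the same atoms show C1 with a charge of -0.21 e at the transition state of path 2 and C2 with a charge of 0.00 e. The remaining set comes to C1 with a charge of -0.19 e at the transition state of path 1 and C2 with a charge of 0.01 e.

Beyond the transition states lie the four products: in rising order of the reaction energy in electronic energy between the separate, relaxed molecules of the two sides at ωB97M-V/def2-TZVP//B3LYP-D3(BJ)/def2-SVP in the gas phase: path 3, -59.7 kcal/mol; path 4, -58.0 kcal/mol, and path 1, -57.3 kcal/mol, about the same; path 2, -55.6 kcal/mol.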